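Start with the ring of five reacting atoms at the transition state, and find those atoms in the reaction itself: `C=C[C:7]#[N+:3][O-:6].COC(=O)[C:8]1=[CH:5]C(=O)C=CC1=O>>C=C[C:7]1=[N:3][O:6][C@:8]2(C(=O)OC)C(=O)C=CC(=O)[C@H:5]12`.

What do you have on the left? One partner is `C=C[C:7]#[N+:3][O-:6]`, a nitrile oxide with a vinyl group on its carbon. The vinyl group is attached to C7, C7 carries a triple bond to N3, and N3 holds O6. N3 bears the positive formal charge and O6 the negative one, so the two ends of this three-atom unit are C7 and O6.

And the other partner? `COC(=O)[C:8]1=[CH:5]C(=O)C=CC1=O` is a quinone: a six-membered ring with two ketone carbonyl groups opposite each other and two carbon-carbon double bonds. One of those double bonds joins C8 and C5. C8 carries the methyl ester group, C5 carries a hydrogen, and each of the two is attached to a ring carbonyl carbon. The other double bond bears hydrogens alone.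

Which atoms meet? Read the right-hand side, `C=C[C:7]1=[N:3][O:6][C@:8]2(C(=O)OC)C(=O)C=CC(=O)[C@H:5]12`. C7 is now bonded to C5, and O6 is bonded to C8, so the three-atom unit has added across the ester-bearing double bond. Two bonds form, and nothing breaks as drawn. The product has a new five-membered ring, made of C7, N3, O6, C8 and C5, and this ring shares C5 and C8 with the six-membered ring. C8 now holds O6, C5, the ester group and a ring carbonyl carbon, and C5 keeps its hydrogen. Both are stereocentres as drawn. The vinyl group, the two ketone carbonyl groups and the second ring double bond come through as they stood.

How high is the barrier of this step?

Each number in a solvent rests on single points at the gas-phase geometries, in electronic energy at B3LYP-D3(BJ)/def2-SVP, and is set against the gas phase; the barrier is counted from the complex of the two partners; up to 0.5 kcal/mol counts as about the same. The calculation gives this step a barrier of 11.3 kcal/mol in the gas phase. The conductor-like model raises the barrier by 0.1 kcal/mol in acetonitrile and leaves it unchanged to the tenth of a kcal/mol in toluene: both count as about the same as in the gas phase. SMD raises the barrier by 0.4 kcal/mol in acetonitrile and raises it by 0.7 kcal/mol in toluene: the first counts as about the same as in the gas phase. Between the conductor-like model and SMD the barrier differs most for toluene: by 0.7 kcal/mol, SMD's being the higher. The charges are IAO charges. The labelled atoms are C7, N3 and O6 of the nitrile oxide and the ring carbons C5 and C8 of the quinone: C7-C5 and O6-C8 form, C7-N3 drops from a triple to a double bond, C5-C8 drops to a single bond, and N3-O6 is drawn as a single bond on both sides. The labelled atoms bear about as much charge, whatever its sign, at the transition state as at the reactant end of the path. In every 100 steps computed alike whose labelled atoms bear about as much charge, signs aside, at the transition state, acetonitrile in the conductor-like model lowers the barrier in 51, raises it in 16 and leaves it about the same in 33: this step belongs to the 33 with about the same barrier; in SMD acetonitrile leaves this step's barrier about the same.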